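Start with the drawing, and keep the numbers out of it for now: `CO[c:8]1o[cH:5][cH:4][cH:2]1.c1cc(C[CH:6]=[O:1])co1>>CO[C@:8]12O[C@H:5]([CH:4]=[CH:2]1)[O:1][C@@H:6]2Cc1ccoc1`. You have `CO[c:8]1[cH:2][cH:4][cH:5]o1`, a furan ring with a methoxy group on C8, and the ring oxygen links C8 to C5. Its partner is the aldehyde `[O:1]=[CH:6]Cc1ccoc1`, with C6 double-bonded to O1. Which bonds must change? Two bonds form, C8-C6 and C5-O1. C6-O1 drops to a single bond, C8-C2 and C4-C5 drop to single bonds, and C2-C4 rises to a double bond.

Now the one change. This aldehyde carries a 3-furyl group on the methylene attached to C6. Its counterpart, `[O:1]=[CH:6]Cc1ccco1`, carries a 2-furyl group on that same methylene. The methoxyfuran partner stays as it was. Where does the change sit, then? On no reacting atom: the methylene stands between the furyl ring and C6, and all that differs is the ring position through which the furan is attached.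

That leaves you with three questions. What happens to the barrier? What do you find at the transition state? And where does each step end?

You need a convention for the energies: energies are given in electronic energy at ωB97M-V/def2-TZVP//B3LYP-D3(BJ)/def2-SVP in the gas phase and a barrier is counted from the separated molecules, unless something else is named. How high are the two barriers? From the 2-furyl member to the 3-furyl member the barrier in electronic energy above the separated molecules at ωB97M-V/def2-TZVP//B3LYP-D3(BJ)/def2-SVP in the gas phase goes up by 1.8 kcal/mol, from 22.7 kcal/mol to 24.5 kcal/mol.

Now go to the transition states. For the language of bonds and charges, bond orders are Wiberg bond orders in the IAO basis and charges are IAO charges, at B3LYP-D3(BJ)/def2-SVP. In each member the reacting atoms form a ring of six atoms, endo. Where on the path do these saddle points stand? The transition state is central in both members.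

The changed group hangs on the methylene attached to C6. The bond to ask about next is therefore C8-C6. Has it come further than C5-O1 in the 2-furyl member? At the transition state of the 2-furyl member, C8-C6 is further along than C5-O1. Now lay the two members side by side, atom by atom: the two members are about the same in the mean share of their change in bond order that the two forming bonds have made, the charge on C8, the charge on C5, the charge on C6, the charge on O1 and the synchronicity, all at the transition state.

Where does each step end? The reaction energy in electronic energy between the separate, relaxed molecules of the two sides at ωB97M-V/def2-TZVP//B3LYP-D3(BJ)/def2-SVP in the gas phase for the 3-furyl member, -1.7 kcal/mol, is higher than that for the 2-furyl member, -3.5 kcal/mol.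

Finally, go back to the level that supplied the geometries, and compare its barriers with the ones you saw above: the barrier in electronic energy above the separated molecules at B3LYP-D3(BJ)/def2-SVP in the gas phase for the 3-furyl member, 21.7 kcal/mol, is higher than that for the 2-furyl member, 20.6 kcal/mol.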